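`C[C:1](C)=[C:2]=O.CC(C)[CH:9]=[C:7]=O`

The bonds at stake are C1-C7, C2-C9, C1-C2 and C9-C7, all between labelled atoms of this reaction: `C[C:1](C)=[C:2]=O.CC(C)[CH:9]=[C:7]=O>>CC(C)[C@@H:9]1[C:2](=O)[C:1](C)(C)[C:7]1=O`.

As drawn, from left to right, this step is a [2+2] cycloaddition of two ketenes to a cyclobutane-1,3-dione.

The first reactant, `C[C:1](C)=[C:2]=O`, is the ketene in which C1 carries two methyl groups and is doubly bonded to C2, the carbon that bears the oxygen of this molecule. The second reactant, `CC(C)[CH:9]=[C:7]=O`, is the ketene in which C9 carries one hydrogen and one isopropyl group and is doubly bonded to C7, the carbon that bears the oxygen of this partner. Of the four reacting atoms, C9 alone bears a hydrogen. The product side holds one molecule, `CC(C)[CH:9]1[C:2](=O)[C:1](C)(C)[C:7]1=O`, with a four-membered ring of carbon atoms. New on this side is C1-C7, which joins the dimethyl-substituted end of the first ketene to the oxygen-bearing carbon of the second. Also new is C2-C9, which joins the oxygen-bearing carbon of the first ketene to the isopropyl-substituted end of the second. C1-C2 drops to a single bond, and C9-C7 drops to a single bond. C2 and C7 each begin with two double bonds, one to carbon and one to oxygen, and end with one, to oxygen. In the product, C2 and C7 stand across the ring from each other, as do C1 and C9.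

The class is one in which two molecules become one; geometries, harmonic frequencies and energies are all computed at B3LYP-D3(BJ)/def2-SVP in the gas phase; both reaction energies are taken between the separate, relaxed molecules of the two sides, the reactant side's energy being taken off the product side's; free energies are for ideal gases at 298.15 K, each species at 1 atm. The electronic reaction energy of this step, -33.0 kcal/mol, becomes -16.5 kcal/mol in free energy: the correction amounts to +16.5 kcal/mol. The entropy term alone comes to +13.9 kcal/mol: the product is one molecule where two moved and turned freely, and that motion is now vibration; the remaining +2.6 kcal/mol of the correction comes from zero-point energy and thermal enthalpy. Taking every class together, over 22,021 computed steps in which two molecules become one, none larger than 28 non-hydrogen atoms, the corrections have their median at +18.1 kcal/mol; +16.1 kcal/mol to +19.7 kcal/mol holds four in five; where no class is known, add 18.1 kcal/mol to the electronic reaction energy and keep a margin of 2.0 kcal/mol. The margin is too narrow for some kinds of joining, though, whose correction is only about 15 kcal/mol. Counting this class alone, 52 steps give a median correction of +16.6 kcal/mol, four in five between +15.8 kcal/mol and +17.3 kcal/mol; the step told here stands inside that range. With the class known, add 16.6 kcal/mol to a further step's electronic reaction energy to get the one in free energy, with a margin of 0.8 kcal/mol, as far as that range reaches from the median; neither margin says how accurate a reaction energy is at this level: each measures the spread of the correction. The coarser rule, worked on this step, gives -14.9 kcal/mol where the calculation has -16.5 kcal/mol: 1.6 kcal/mol apart, inside the coarser rule's margin of 2.0 kcal/mol. The class's rule yields -33.0 kcal/mol plus 16.6 kcal/mol, that is -16.4 kcal/mol, and leaves 0.1 kcal/mol to the computed -16.5 kcal/mol: inside the class's margin of 0.8 kcal/mol; here the class's rule comes nearer.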